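Groups at the reacting atoms, straight from the drawing: `C[C:6](C)=[S+:7][O-:5].C1COC([C:1]#[CH:8])O1>>C[C:6]1(C)[S:7][O:5][C:1](C2OCCO2)=[CH:8]1`. Two methyl groups sit on C6, which has a double bond to S7; S7 carries the formal positive charge and O5, bonded to S7, the formal negative one. In the alkyne, C8 is the terminal carbon and bears a hydrogen, while C1 bears a five-membered acetal ring through the ring carbon that stands between its two oxygens. The step drawn here, read from left to right, is a 1,3-dipolar cycloaddition of a sulfine (a thiocarbonyl oxide) to an alkyne. Two bonds form: C6-C8 joins the methyl-bearing carbon to the terminal alkyne carbon, and O5-C1 joins the oxygen to the carbon with the acetal ring. C6-S7 drops to a single bond, and the C8-C1 triple bond becomes a double bond. At the saddle point, the reacting atoms form a ring of five atoms. New in the neutral product `C[C:6]1(C)[CH:8]=[C:1](C2OCCO2)[O:5][S:7]1` is a five-membered ring of one sulfur, one oxygen and three carbons, in which C6 keeps both methyl groups and the formal charges are gone. Barriers from the complex of the two partners, in electronic energy, in the gas phase, on geometries optimised at B3LYP-D3(BJ)/def2-SVP. This step's barrier is 25.0 kcal/mol at B3LYP/def2-SVP and 22.0 kcal/mol at B3LYP-D3(BJ)/def2-SVP: it moves by -3.0 kcal/mol. In its class the 50 steps computed alike have a median move of -2.9 kcal/mol; the middle eight tenths reach from -4.0 kcal/mol to -1.4 kcal/mol: this step lies inside that span. What carries over to a next step computed alike is the barrier at B3LYP/def2-SVP plus the class's median, with an allowance of 1.5 kcal/mol, as an estimate of the barrier at B3LYP-D3(BJ)/def2-SVP: in eight of ten cases or more a counted step stayed within the allowance. Taken as it is, this step's barrier at B3LYP/def2-SVP misses the one at B3LYP-D3(BJ)/def2-SVP by 3.0 kcal/mol; the class's median added gives a sum of 22.1 kcal/mol, 0.1 kcal/mol away: within the allowance. This step belongs to the 50 steps counted.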